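Which bonds change in the step `c1ccc(-c2cc[n:5]cc2)cc1.[CH2:7]1[O:3][O:8]1>>c1ccc(-c2cc[n+:5]([O-:3])cc2)cc1.[CH2:7]=[O:8]`, and what margin belongs to the barrier of a further step of its class? The answer starts with what sits on the atoms concerned. N5 is the nitrogen of a six-membered pyridine ring and carries only its two ring bonds. Its two neighbours are ring carbons with one hydrogen each, and the ring carbon opposite N5 bears a phenyl group. The other molecule is a three-membered ring of C7, O3 and O8: the two oxygens are bonded to each other and each is bonded to C7, which carries two hydrogens. Both molecules are neutral as drawn. The step drawn here, read from left to right, is an oxidation of a pyridine at nitrogen to its N-oxide by a dioxirane. O3 is the atom that changes neighbours. N5-O3 forms, joining the ring nitrogen to this oxygen. O3-O8 breaks, and O3-C7 breaks as well. These two breaks open the three-membered ring and detach O3 from it. O8-C7 rises to a double bond. The N-oxide `[O-:3][n+:5]1ccc(-c2ccccc2)cc1` is new by its N5-O3 bond: N5 now bears a formal positive charge, and O3, bonded to N5 alone, bears a formal negative charge. The second product, `[CH2:7]=[O:8]`, is formaldehyde, a neutral molecule in which O8 has C7 as its one neighbour. Harmonic frequencies, geometries and energies all come from B3LYP-D3(BJ)/def2-SVP; ideal gases, 1 atm each, 298.15 K; both barriers are heights above the separated molecules; throughout this class two molecules meet at the saddle point. The Gibbs free energy of activation is the electronic barrier plus the changes in zero-point energy and thermal enthalpy, plus the entropy term, which is minus the temperature times the change in entropy. On this step a correction of +9.8 kcal/mol links the electronic barrier, 9.5 kcal/mol, to the barrier in free energy, 19.3 kcal/mol. Taken alone the entropy term amounts to +9.9 kcal/mol; joining two freely moving molecules into one unit at the saddle point trades translation and rotation for vibration. In the 33 steps counted for this class the median correction is +11.9 kcal/mol, four in five from +9.9 kcal/mol to +12.5 kcal/mol; this step's correction lies under that range. To estimate a further step of this class, add 11.9 kcal/mol to its electronic barrier and expect to be within 2.0 kcal/mol, as for at least four in five counted steps. Here: 21.4 kcal/mol by the sum, 19.3 kcal/mol by the calculation: 2.1 kcal/mol apart, outside the margin.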